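`FC(F)(F)c1ccc([C:4]#[CH:5])cc1.Cl[B:1](Cl)[Cl:7]`

You are looking for three bonds, C4-B1, C5-Cl7 and B1-Cl7, in this reaction: `FC(F)(F)c1ccc([C:4]#[CH:5])cc1.Cl[B:1](Cl)[Cl:7]>>FC(F)(F)c1ccc(/[C:4](=[CH:5]/[Cl:7])[B:1](Cl)Cl)cc1`. As drawn, from left to right, this step is a haloboration of an alkyne, boron and the halogen adding to one side over four centres.

What do you have on the left? Two molecules. One is an aryl alkyne: a benzene ring with a trifluoromethyl group on one ring carbon and, para to it, a carbon-carbon triple bond. C4 is the alkyne carbon joined to the ring, and C5 is the terminal alkyne carbon, which carries one hydrogen. The other molecule is boron trichloride, and you will find its boron labelled B1 and one of its three chlorines labelled Cl7.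

What stands on the right? One molecule, an alkene that carries a dichloroboryl group. Which bonds are new? C4-B1 forms, and C5-Cl7 forms. Which bond is gone? B1-Cl7 breaks. Now look at the two carbons on the right. C4 bears the ring and B1, while C5 bears its hydrogen and Cl7. C4-C5 is drawn triple on the left and double on the right. Does the drawing fix the geometry of that double bond? Yes: B1 and Cl7 stand on the same side of it.

A reaction energy here is the product side's energy less the reactant side's, taken between the separate, relaxed molecules of the two sides; geometries, harmonic frequencies and energies are all computed at B3LYP-D3(BJ)/def2-SVP in the gas phase; throughout this class two molecules become one; free energies are for ideal gases at 298.15 K, each species at 1 atm. In electronic energy the reaction energy is -18.0 kcal/mol, in free energy -4.8 kcal/mol: this step's correction comes to +13.2 kcal/mol. Two molecules end as one, so free motion has turned into vibration: the entropy term alone comes to +10.9 kcal/mol; zero-point energy and thermal enthalpy make up the other +2.3 kcal/mol of the correction. Over 22,021 computed steps of every class in which two molecules become one (up to 28 non-hydrogen atoms), the median of the corrections is +18.1 kcal/mol and four in five fall between +16.1 kcal/mol and +19.7 kcal/mol; for a step whose class is not counted, that gives: electronic reaction energy plus 18.1 kcal/mol, margin 2.0 kcal/mol. That margin comes from the classes counted, most of them cycloadditions, and does not hold for every class: many steps that join two molecules add only about 15 kcal/mol. For the 62 steps counted in this class alone the correction has a median of +13.7 kcal/mol and spans +12.6 kcal/mol to +14.6 kcal/mol in four cases of five; this step's own correction lies inside that range. To estimate the reaction energy in free energy of a further step of this class, add 13.7 kcal/mol to its electronic reaction energy and allow 1.1 kcal/mol, as far as that range reaches from the median; both margins are on the correction between the two kinds of energy, neither on the level's own error. On this step the coarser rule gives 0.1 kcal/mol against -4.8 kcal/mol computed: 4.9 kcal/mol apart, outside the coarser rule's margin of 2.0 kcal/mol. By the class's median, -18.0 kcal/mol plus 13.7 kcal/mol, the estimate for this step is -4.3 kcal/mol: a gap of 0.5 kcal/mol to the computed -4.8 kcal/mol, inside the class's margin of 1.1 kcal/mol; the nearer estimate is the class's.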